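`[CH2:6]=[CH2:3].NC(=O)[C:9](=O)[C:8](N)=O`

Note to self, reading the drawing before anything else: one molecule is ethene, with the two methylene ends C3 and C6 joined by a double bond and each bearing two hydrogens, and the other is a three-carbon chain with a ketone carbon, C9, in the middle and a primary amide group at each end, C8 being the carbonyl carbon of one of these amides. As drawn, the reaction is `[CH2:6]=[CH2:3].NC(=O)[C:9](=O)[C:8](N)=O>>NC(=O)[C:9](=O)[CH2:3][CH2:6][C:8](N)=O`. Two carbon-carbon bonds form, a carbon-carbon bond breaks and a carbon-carbon double bond becomes a single bond: this pattern the step shares with the other members of its class, steps that start from two molecules, all from a public data set, all recomputed at one level. In the steps of one class the same bonds change and the same ones share an atom; the members have at most 10 non-hydrogen atoms.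

Look at the chain again: C9 has a carbonyl carbon on either side, which puts three carbonyl groups in a row. At C9 sit the ketone oxygen and the carbon of the second amide group, and at C8 sit a carbonyl oxygen and an amino group. The two amide ends are identical as drawn, and the two ethene carbons are too, which means the labels pick out one of several equivalent ways of writing the same step. Now the changes, all in the same step. C8-C9 breaks, the link between the ketone carbon and its amide neighbour. C3-C9 forms, C6-C8 forms, and C3-C6 drops to a single bond. At the saddle point, C3, C6, C8 and C9 form a ring of four atoms. New in the product is a two-carbon bridge in an open chain of five carbons: C9 now bears the methylene C3, and C8 now bears the methylene C6.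

Measured from the separated molecules, the two barriers share one level, B3LYP-D3(BJ)/def2-SVP in the gas phase, which also gave geometries and harmonic frequencies; in this class two molecules meet at the saddle point. A barrier with zero-point energy is the electronic barrier plus the change in the energy that vibrations retain at absolute zero. This step has an electronic barrier of 47.7 kcal/mol; with zero-point energy it stands at 48.6 kcal/mol: a correction of +0.9 kcal/mol. The class is counted over 186 steps: their median correction is +0.9 kcal/mol, and four in five of them fall between +0.1 kcal/mol and +1.5 kcal/mol; the step told here lies inside that range. Adding 0.9 kcal/mol to the electronic barrier of each of these steps gave the one with zero-point energy to within 0.8 kcal/mol in at least four cases in five: the margin to keep. Checked on this step itself: 48.6 kcal/mol from the rule, 48.6 kcal/mol from the calculation, a distance of 0.0 kcal/mol, inside the margin.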